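The question: which bonds change in the step below, what barrier does it have in two kinds of calculation, and what is to be allowed for on a next step of its class?

In the structures of `C/[N:1]=[CH:8]/[CH:5]=[C:6](/c1ccc(F)cc1)[O:4][C:7](C)=O>>C[N:1](/[CH:8]=[CH:5]\[C:6](c1ccc(F)cc1)=[O:4])[C:7](C)=O`, a methyl group sits on N1, an acetyl group sits on O4, and the para-fluorophenyl group sits on C6, next to O4.

As drawn, from left to right, this step is a 1,5-shift of an acyl group from oxygen to nitrogen.

The reactant is an open chain with an imine at one end and an enol ester at the other. N1 is double-bonded to C8, C8 bears one hydrogen and is singly bonded to C5, and C5 bears one hydrogen and is double-bonded to C6. O4 is singly bonded to C6 and to C7, the carbonyl carbon of the acetyl group. C7 also bears its carbonyl oxygen and a methyl group. As drawn, C8 and O4 stand cis across the C5-C6 double bond.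

Two bonds at C7 are involved: N1-C7 forms and O4-C7 breaks. The bonds of the chain change with them: C8-C5 rises to a double bond, C6-O4 rises to a double bond, N1-C8 drops to a single bond, and C5-C6 drops to a single bond. The hydrogens on C8 and C5, the methyl group on N1 and the para-fluorophenyl group on C6 stay in place.

The product has an amide nitrogen at N1, bearing the methyl group, the acetyl group and C8, and a ketone at C6. N1 and C6 stand cis across the new C8-C5 double bond.

The geometries come from B3LYP-D3(BJ)/def2-SVP; the barriers, electronic energies in the gas phase, count from the reactant at its lowest located minimum.

Between B3LYP/def2-SVP and B3LYP-D3(BJ)/def2-SVP this step's barrier moves by -2.0 kcal/mol: from 9.0 kcal/mol to 7.0 kcal/mol.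

Of its class 64 steps are computed alike: for them that move has a median of -1.8 kcal/mol, and eight of ten lie between -4.8 kcal/mol and -0.6 kcal/mol: this step lies inside that span.

What to allow for on a next step of this class computed alike: 3.0 kcal/mol around the barrier at B3LYP/def2-SVP with the class's median added, as in eight of ten or more of these steps.

Held against this step: the sum, 7.2 kcal/mol, lies 0.2 kcal/mol from the barrier at B3LYP-D3(BJ)/def2-SVP, 7.0 kcal/mol: inside the allowance.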